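`CO[B:6](OC)[CH2:8]/[CH:1]=[CH:4]\C.C[CH:3]=[O:7]`

The ring of six atoms in which the bonds change, running B6, C8, C1, C4, C3, O7 and back to B6, spans both molecules of the reaction `CO[B:6](OC)[CH2:8]/[CH:1]=[CH:4]\C.C[CH:3]=[O:7]>>CO[B:6](OC)[O:7][C@H:3](C)[C@@H:4](C)[CH:1]=[CH2:8]`. As drawn, from left to right, this step is an allylboration of an aldehyde. The left side holds two molecules. One is a dimethyl boronate with a butenyl chain: B6 carries two methoxy groups and is attached to the chain at its methylene carbon C8. In this chain C1 and C4 are joined by a double bond, and the methyl group on C4 stands cis to C8 across it. The other molecule is acetaldehyde, whose carbonyl group consists of C3 and O7, with a methyl group on C3. The right side holds one molecule, a dimethyl alkyl borate. Two bonds are new in it. C4-C3 forms between the alkene carbon with the methyl group and the carbonyl carbon, and B6-O7 forms between boron and the carbonyl oxygen. C8-B6 breaks. C4-C1 drops to a single bond, O7-C3 drops to a single bond, and C1-C8 rises to a double bond. C1 and C8 now make up a vinyl group on C4, with C8 as its methylene end. C3 and C4 are adjacent stereocentres in the product, each bearing a methyl group, and both are drawn with a defined configuration. The class is one in which two molecules become one; the geometries, the harmonic frequencies and the energies all come from one level, B3LYP-D3(BJ)/def2-SVP in the gas phase; both reaction energies are differences between the separate, relaxed molecules of the two sides, product side less reactant side; free energies are for ideal gases at 298.15 K, each species at 1 atm. In electronic energy the reaction energy is -44.0 kcal/mol, in free energy -27.1 kcal/mol: this step's correction comes to +16.9 kcal/mol. The entropy term alone comes to +13.7 kcal/mol: the product is one molecule where two moved and turned freely, and that motion is now vibration; the remaining +3.2 kcal/mol of the correction comes from zero-point energy and thermal enthalpy. For the 22,021 computed steps of whatever class in which two molecules become one, the largest with 28 non-hydrogen atoms, the median of the corrections is +18.1 kcal/mol and four in five fall between +16.1 kcal/mol and +19.7 kcal/mol; for a step whose class is not counted, that gives: electronic reaction energy plus 18.1 kcal/mol, margin 2.0 kcal/mol. That count is mostly of cycloadditions, though, and a whole class of any kind can lie outside its margin, often at about 15 kcal/mol. +16.9 kcal/mol is the median correction of 98 counted steps of this one class; four in five of them lie from +15.9 kcal/mol to +18.5 kcal/mol; this step lies inside that range. The class's rule gives a further step's reaction energy in free energy as its electronic reaction energy plus 16.9 kcal/mol, give or take 1.6 kcal/mol, that range's farthest reach from its median; neither margin says how accurate a reaction energy is at this level: each measures the spread of the correction. For this step the count of molecules alone leads to -25.9 kcal/mol, the calculation to -27.1 kcal/mol: a gap of 1.2 kcal/mol, inside the count's margin of 2.0 kcal/mol. With the class's median, -44.0 kcal/mol plus 16.9 kcal/mol, the estimate for this step, -27.1 kcal/mol, meets the computed value to the tenth; the nearer estimate is the class's.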